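`COC(OC)[C:5]1=[CH:7][C:2](=[O:8])[C:10](=[O:3])[O:9]1`

The bonds at stake are O9-C10 and C10-C2 in `COC(OC)[C:5]1=[CH:7][C:2](=[O:8])[C:10](=[O:3])[O:9]1>>COC(OC)[C:5]([CH:7]=[C:2]=[O:8])=[O:9].[C-:10]#[O+:3]`. As drawn, from left to right, this step is a loss of carbon monoxide from a furan-2,3-dione to an alpha-oxoketene. The reactant is a five-membered ring of C5, C7, C2, C10 and O9, in which C5 and C7 share the double bond, C2 bears the carbonyl oxygen O8 and C10 bears the carbonyl oxygen O3. C2 and C10 are neighbours, and O9 joins C10 to C5. Outside the ring, C5 carries a dimethoxymethyl group and C7 carries one hydrogen. O9-C10 and C10-C2 both break, and no new bond joins atoms that were apart in the reactant. C10 leaves with O3 as carbon monoxide, drawn with a formal negative charge on C10 and a formal positive charge on O3, and C10-O3 is drawn triple there. O9-C5 rises to a double bond, which makes C5 a ketone carbon bearing the dimethoxymethyl group. C7-C5 drops to a single bond. C2-C7 rises to a double bond, and C2, bonded to C7 and O8 alone, is the central carbon of the ketene unit. Every barrier is taken from the reactant at its lowest located minimum; the level is B3LYP-D3(BJ)/def2-SVP throughout, and the kind of energy is electronic; the geometries are those optimised in the gas phase, and a solvent model enters by single-point energies on them. This step's barrier stands at 28.7 kcal/mol in a conductor-like polarizable continuum model of acetonitrile and at 30.0 kcal/mol in the SMD (solvation model based on density) continuum model of acetonitrile, a shift of +1.3 kcal/mol with the change of model. In the class as counted, 368 steps, the median of the shifts is +1.2 kcal/mol, and +0.9 kcal/mol to +1.5 kcal/mol is the span of eight in ten; this step, itself counted, lies within that span. If a further step of this class is in question, its barrier in the conductor-like model of acetonitrile plus 1.2 kcal/mol stands for the one in the SMD model of acetonitrile; the margin on that is 0.3 kcal/mol, the farthest that the span runs from its median; no error of a continuum model is in that margin, only the spread of the shift. Taking this step as the case, 28.7 kcal/mol plus 1.2 kcal/mol is 29.9 kcal/mol, while the SMD model of acetonitrile gives 30.0 kcal/mol; the gap, 0.1 kcal/mol, lies inside the margin; the barrier in the conductor-like model of acetonitrile, left as it is, lies 1.3 kcal/mol from the value computed in the SMD model of acetonitrile.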